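Look first at what hangs on the reacting atoms. The alkene `FC(F)(F)C(F)(F)[CH:1]=[CH2:3]` is a terminal one: C3 is a bare methylene end with two hydrogens, and C1 has one hydrogen and the pentafluoroethyl group, whose carbon next to C1 bears two fluorines and is capped by a trifluoromethyl group. The peracid `FC(F)(F)[C:6](=[O:2])[O:5][OH:10]` has a trifluoromethyl group on its carbonyl carbon C6. That carbon also carries the carbonyl oxygen O2 and the peroxy chain of O5, O10 and H10, with O10 at the open end of the chain. The whole change is drawn as `FC(F)(F)C(F)(F)[CH:1]=[CH2:3].FC(F)(F)[C:6](=[O:2])[O:5][OH:10]>>FC(F)(F)C(F)(F)[C@@H:1]1[CH2:3][O:10]1.FC(F)(F)[C:6]([OH:2])=[O:5]`. The step drawn here, read from left to right, is an epoxidation of an alkene by a peracid (the Prilezhaev reaction).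

Start at the alkene. C3-C1 drops to a single bond, C3-O10 forms and C1-O10 forms. O10 parts from both of its old partners in the same step: O10-O5 breaks and O10-H10 breaks. H10 ends up on the carbonyl oxygen, where H10-O2 forms. On the peracid's carbon, C6-O2 drops to a single bond and O5-C6 rises to a double bond, which makes O5 the new carbonyl oxygen and O2 the new hydroxyl oxygen.

What is new in `FC(F)(F)C(F)(F)[C@@H:1]1[CH2:3][O:10]1` is a three-membered ring of two carbons and one oxygen. In that ring C1 bears its hydrogen and the pentafluoroethyl group, and C3 bears two hydrogens. The other product is `O=C(O)C(F)(F)F`, trifluoroacetic acid.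

Both barriers are electronic energies in the gas phase, counted from the separated molecules, on geometries from B3LYP-D3(BJ)/def2-SVP. 29.0 kcal/mol at M06-2X/def2-TZVP, 24.8 kcal/mol at ωB97M-V/def2-TZVP: this step's barrier moves by -4.2 kcal/mol between the two. Among the 176 steps of its class computed alike the median move is -3.9 kcal/mol; between -4.4 kcal/mol and -3.1 kcal/mol lie eight of ten: this step lies inside that span. What to allow for on a next step of this class computed alike: 0.8 kcal/mol around the barrier at M06-2X/def2-TZVP with the class's median added, as in eight of ten or more of these steps. On this step itself 29.0 kcal/mol with the median added gives 25.1 kcal/mol, 0.3 kcal/mol from the 24.8 kcal/mol at ωB97M-V/def2-TZVP: within that allowance; with nothing added the two barriers lie 4.2 kcal/mol apart; this step is itself among the 176 steps counted.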